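`COC(=O)[C:8](/[CH:7]=[N:9]/C(F)F)=[N+:4]=[N-:2]`

The bond that has to be made is N9-N2, and none has to be broken, in the reaction `COC(=O)[C:8](/[CH:7]=[N:9]/C(F)F)=[N+:4]=[N-:2]>>COC(=O)[c:8]1[cH:7][n:9](C(F)F)[n:2][n:4]1`. The step drawn here, read from left to right, is a ring closure of an alpha-diazoimine to a 1,2,3-triazole. The reactant is an open chain. C8 carries the methyl ester group, the diazo group and C7. Within the diazo group, N4 is the inner nitrogen, with a formal positive charge, and N2 is the terminal nitrogen, with a formal negative charge. C7 bears one hydrogen and is double-bonded to N9, the imine nitrogen, whose other substituent is the difluoromethyl group. Read along the chain, the atoms N2, N4, C8, C7 and N9 stand in a row, with N2 and N9 at its two ends. In the product, the new bond N9-N2 closes a five-membered ring of these atoms, and the formal charges are gone. C7-C8 rises to a double bond, and N9-C7 and C8-N4 each drop to a single bond. N9 now bears C7, N2 and the difluoromethyl group, and N2 now has N4 and N9 as its two neighbours.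

Barriers from the reactant at its lowest located minimum, in electronic energy, in the gas phase, on geometries optimised at B3LYP-D3(BJ)/def2-SVP. Between M06-2X/def2-TZVP and ωB97M-V/def2-TZVP this step's barrier moves by -3.0 kcal/mol: from 15.0 kcal/mol to 12.0 kcal/mol. The 80 steps of its class computed alike show -2.4 kcal/mol in the median for that change, eight of ten between -3.0 kcal/mol and -1.9 kcal/mol: this step lies at the lower edge of that span. Take the barrier at M06-2X/def2-TZVP of a next step computed alike and add the median of its class; the barrier at ωB97M-V/def2-TZVP should lie within 0.6 kcal/mol of that: it held in eight of ten or more of these steps. Taken as it is, this step's barrier at M06-2X/def2-TZVP misses the one at ωB97M-V/def2-TZVP by 3.0 kcal/mol; with the median added the sum reads 12.6 kcal/mol and misses by 0.6 kcal/mol: within the allowance. This step is not among the 80 steps counted.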